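Here is the step: `Cc1nn(-c2ccc(Br)cc2)c2c1[C:1](=[O:2])CC(C)(C)C2.[IrH+:4]<-1<-2<-3<-45(<-[NH:5](C)CC[O:3]5)<-[cH]5[cH]1[cH]4[cH]3[cH-]52>>Cc1nn(-c2ccc(Br)cc2)c2c1[C@@H:1]([OH:2])CC(C)(C)C2.[Ir+:4]<-1<-2<-3<-45([N:5](CC[O:3]5)C)<-[cH]5[cH]4[cH]1[cH]2[cH-]35`. Start at the bromine end: a benzene ring carrying bromine sits on a pyrazole nitrogen, and the pyrazole bears a methyl group and shares an edge with a carbon ring that holds ketone C1-O2 and a carbon with two methyl groups. Both geometries and energies rest on the neural network potential OrbMol v2. Now cross to the other partner, the metal. In the starting complex Ir4 holds cyclopentadienyl and an amino alkoxide. Hydride H4 sits on Ir4, amine N5 carries H5 and a methyl group, and a chain of two carbons links N5 to O3. The charges drawn on the metal and on its ring cancel, and the complex is neutral. The two molecules make up a single complex at the start and at the end. In kind, the step is a transfer of two hydrogens, one from iridium and one from nitrogen, to a carbonyl group. In the drawing C1-H4 and O2-H5 form while Ir4-H4 and N5-H5 break.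

The forecaster was given the structures, the type of step, the method and a remark on the start, but no number. The forecaster pictured one concerted but uneven transfer, with H4 leaving the metal for C1 while H5 crossed to O2, after the ketone had docked through a hydrogen bond from N5-H5 to O2. It took this bound pair as the starting minimum, which kept most of the cost of association out of the barrier. It judged the ketone a poor acceptor, since the electron-rich pyrazole conjugates with the carbonyl and loses that conjugation on reduction, and it gave the remote dimethyl carbon only mild ring strain. It reasoned that an open metal beside the small cyclopentadienyl ring, a possible attractive contact with the aromatic ring on C1 and a hydride enriched by the alkoxide all spoke for a moderate barrier. For the overall energy, it set the new bonds to carbon and oxygen against the lost strong metal-hydride bond, the amine turning amido and the lost conjugation, counted alkoxide and amido donation and a hydrogen bond from the product alcohol as help, and settled on a mildly uphill step. From that it expected a somewhat late saddle point, with hydride transfer running ahead of proton transfer.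

On to the calculation. OrbMol v2 was fitted to ωB97M-V/def2-TZVPD; a small network taught at that level on similar steps corrected the electronic energies. In the arrangement computed, the aromatic ring on C1 faces the ring ligand of Ir4. Counting starts at the starting minimum, with gas-phase electronic energy. The step takes a climb of 28.6 kcal/mol to the saddle point. The barrier starts from one conformer and arrangement of the partners, and a lower one is not ruled out. The guess for the barrier, 11.0 kcal/mol, was 17.6 kcal/mol too low. The second minimum sits 14.4 kcal/mol above the first, and that leaves an activation barrier of 14.2 kcal/mol for the way back. For the end minus the start the guess came to 4.0 kcal/mol, 10.4 kcal/mol too low.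

Now the atoms, starting with the hydride. At the outset Ir4-H4 is 1.59 Å, at the top 1.86 Å. On Ir4-H4 at the transition state the forecaster offered 1.73 Å, which is 0.13 Å too short. At the top C1-H4 is 1.23 Å, at the finish 1.10 Å. For C1-H4 in the transition state the forecast came to 1.55 Å, 0.32 Å too long. Then the proton. N5-H5 is 1.02 Å at the outset and 1.21 Å at the top. At the finish O2-H5 comes to 0.98 Å. The saddle-point length of O2-H5 is left out, as the method fixes it less well. At the top the angle N5-H5-O2 comes to 169°. At the transition state the hydride lies nearer to carbon than to the metal but still bridges both, and the proton is on the move. Heavy atoms next. O2-C1 runs from 1.22 Å at the outset to 1.33 Å at the top and to 1.43 Å at the finish. Ir4-N5 is 2.14 Å at the outset, 2.08 Å at the top and 1.97 Å at the finish. Ir4-O3 passes from 2.05 Å through 2.00 Å at the top to 1.94 Å. Zero-point energy is missing from the electronic energies, and a hydrogen moves in this step. The other steps of the cycle were left out.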